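What does a drawing alone offer? The forecaster had the structures, the bonds that change, the level and the medium, and it had no number from the calculation. The drawing comes first: `CCCC[S:1]C.C[CH:2](C)[Cl:6]>>CCCC[S@+:1](C)[CH:2](C)C.[Cl-:6]`. As drawn, from left to right, this step is a bimolecular alkylation of a sulfide by an alkyl halide to a sulfonium salt. Partner A is `CCCC[S:1]C`, which bears S1, and partner B is `C[CH:2](C)[Cl:6]`, which bears C2 and Cl6. Read off the structures, S1 carries a butyl group and a methyl group, while C2 carries two methyl groups and Cl6. S1-C2 forms and C2-Cl6 breaks in the same step. Two neutral molecules go in, and a sulfonium cation and a chloride anion come out.

The forecaster reasoned that turning two neutral partners into an ion pair would cost energy, so the transition state should sit toward the product side. The forecaster concluded that the position would be late. The forecaster expected a secondary carbon with two methyl groups to keep both partial bonds long at the transition state, the forming S1-C2 and the breaking C2-Cl6 alike. The forecaster reasoned that a neutral sulfur attacking a secondary carbon would set the height of the barrier, and it thought the continuum would bring that height down somewhat by stabilizing the developing ions.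

Three things must now be known: how high the barrier stands, how long the two bonds are at the saddle point, and where on the path that saddle point lies. The terms of any energy have to be fixed beforehand: barriers are counted from the complex of the two partners; unless something else is named they are given in electronic energy, in a conductor-like polarizable continuum model of acetonitrile, at ωB97M-V/def2-TZVP//B3LYP-D3(BJ)/ma-def2-SVP (with p functions on hydrogen); the geometries were optimised in that medium too. A first figure is a 13.3 kcal/mol barrier in electronic energy above the separated molecules at B3LYP-D3(BJ)/ma-def2-SVP (with p functions on hydrogen) in a conductor-like polarizable continuum model of acetonitrile. The height in question is a 25.6 kcal/mol barrier in electronic energy above the complex of the two partners at ωB97M-V/def2-TZVP//B3LYP-D3(BJ)/ma-def2-SVP (with p functions on hydrogen) in a conductor-like polarizable continuum model of acetonitrile. The blind forecast of 28.0 kcal/mol for the barrier in electronic energy above the complex of the two partners at ωB97M-V/def2-TZVP//B3LYP-D3(BJ)/ma-def2-SVP (with p functions on hydrogen) in a conductor-like polarizable continuum model of acetonitrile lies 2.4 kcal/mol over the calculated value. And how do the two ends of the path compare? The path closes with a reaction energy in electronic energy between the minima at the two ends of the path at ωB97M-V/def2-TZVP//B3LYP-D3(BJ)/ma-def2-SVP (with p functions on hydrogen) in a conductor-like polarizable continuum model of acetonitrile that comes to -4.9 kcal/mol. At this level and between these minima, the forecaster's guess that forming the ion pair would cost energy does not hold.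

Is the saddle point a genuine one, and what does it look like? The optimised structure has a single imaginary frequency of 316i cm-1. Take the breaking bond to begin with: the path starts with C2-Cl6 measuring 1.86 Å at the reactant end of the path, and the saddle point has C2-Cl6 measuring 2.54 Å at the transition state. The forecast of 2.45 Å for C2-Cl6 is 0.09 Å shorter than the calculated value and counts as a hit. The new bond needs the same two readings: the path ends with S1-C2 measuring 1.86 Å at the product end of the path, and the saddle point has S1-C2 measuring 2.68 Å at the transition state. The forecast of 2.45 Å for S1-C2 is 0.23 Å shorter than the calculated value. How do the three reacting atoms line up? The geometry has an angle S1-C2-Cl6 of 152° at the transition state.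

A definition comes next: by bond order is meant the Wiberg bond order in the IAO basis, by charge the IAO charge, at B3LYP-D3(BJ)/ma-def2-SVP (with p functions on hydrogen). Which orbital pair lies closer? The gap from the HOMO of partner B to the LUMO of partner A at B3LYP-D3(BJ)/ma-def2-SVP (with p functions on hydrogen), 8.6 eV, is larger than the gap from the HOMO of partner A to the LUMO of partner B at B3LYP-D3(BJ)/ma-def2-SVP (with p functions on hydrogen), 6.3 eV. As for the transfer of charge, partner A has given up 0.23 e of charge at the transition state, and partner B has taken up 0.23 e of charge at the transition state. Where does that charge land? For the leaving atom the path starts with -0.22 e on Cl6 at the reactant end of the path, and the saddle point has -0.73 e on Cl6 at the transition state. On the sulfur side the path starts with 0.03 e on S1 at the reactant end of the path, and the saddle point has 0.19 e on S1 at the transition state.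

What is spent on reshaping each partner? The electronic distortion energy of partner B at B3LYP-D3(BJ)/ma-def2-SVP (with p functions on hydrogen) in a conductor-like polarizable continuum model of acetonitrile, 22.7 kcal/mol, is larger than that of partner A, 0.1 kcal/mol. Opposite that stands an electronic interaction energy of -9.4 kcal/mol between the two distorted partners at the transition state at B3LYP-D3(BJ)/ma-def2-SVP (with p functions on hydrogen) in a conductor-like polarizable continuum model of acetonitrile.

How far has each bond come? The saddle point has S1-C2 with a bond order of 0.28 at the transition state and C2-Cl6 with a bond order of 0.34. Expressed as progress, S1-C2 stands at 31% of its change in bond order, and C2-Cl6 stands at 63% of its change in bond order. Does anything divide the change into parts? Along the path the bonds change in one stage. The measure of how evenly the two bonds move is a synchronicity of 0.65 at the transition state. Where, then, does the saddle point stand on the path? On average the two forming and breaking bonds stand at 47% of their change in bond order at the transition state. The blind forecast that the transition state would be late does not hold: the transition state is central.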